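`Cl[C:5]([CH:4]=[C:10]=[O:7])=[O:3].FC(F)(F)[C:8]#[CH:9]>>FC(F)(F)[c:8]1[c:10](=[O:7])[cH:4][c:5](Cl)[o:3][cH:9]1`

`C[C:5](=[O:3])[CH:4]=[C:10]=[O:7].FC(F)(F)[C:8]#[CH:9]>>C[c:5]1[o:3][cH:9][c:8](C(F)(F)F)[c:10](=[O:7])[cH:4]1`

Read from left to right, both reactions drawn here are of one class: each is a [4+2] cycloaddition of an alpha-oxoketene with an alkyne to a 4H-pyran-4-one.

One thing differs between the two drawings: the group on C5, a chlorine atom in the chloro member and a methyl group in the methyl member. The oxoketene has C5 double-bonded to O3 and singly bonded to C4; C4 carries a hydrogen and is double-bonded to C10, and C10 is double-bonded to O7, the ketene end. The alkyne is the same molecule in both: C8 and C9 joined by a triple bond, C8 with a trifluoromethyl group, C9 with a hydrogen. Two bonds form: O3-C9 and C10-C8. No bond is drawn as breaking. C5-C4 rises to a double bond, O3-C5 and C4-C10 each drop to a single bond, and C9-C8 goes from triple to double. The varied group stays on C5. That atom is in neither new bond; it is bonded directly to O3, one end of O3-C9. Each product is a six-membered ring with one oxygen in it. Walking round the ring: O3, C9, C8, C10, C4, C5. C10 keeps its carbonyl to O7, C8 holds the trifluoromethyl group, and C5 holds chlorine in the chloro member's product, methyl in the methyl member's.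

The numbers compared are barriers at B3LYP-D3(BJ)/def2-SVP in the gas phase; at 1.0 kcal/mol or less a gap counts as too close to call; both members' barriers are counted from the separated molecules; the geometries come from B3LYP-D3(BJ)/def2-SVP for both kinds of energy, the harmonic frequencies from the same level; zero-point-corrected means that the zero-point energy of the harmonic vibrations is added to the electronic energy. For the chloro member the barrier in electronic energy is 17.8 kcal/mol, for the methyl member it is 13.8 kcal/mol; the gap is 4.0 kcal/mol, and the lower barrier is the methyl member's. The chloro member comes to a barrier of 18.7 kcal/mol in the zero-point-corrected energy, the methyl member to one of 14.7 kcal/mol; the methyl member's is the lower by 4.0 kcal/mol. Between electronic energy and the zero-point-corrected energy the two barriers move by +0.9 kcal/mol (the chloro member) and +0.9 kcal/mol (the methyl member); the gap, the methyl member's barrier less the chloro member's, stays at -4.0 kcal/mol: unchanged to the tenth. For the 299 pairs counted in this class, which 216 reactions make up, barriers move by 1.0 kcal/mol in the median, gaps by 0.1 kcal/mol, each taken without its sign; in eight of ten pairs the gap moves by 0.2 kcal/mol at most; where the gap is called in electronic energy, in 196 pairs, the order holds in the zero-point-corrected energy in 194, turns in none and is too close to call in 2; this pair is among those counted. Where a further pair of the class comes in, the gap in electronic energy stands for the gap in the zero-point-corrected energy, give or take 0.2 kcal/mol in eight cases of ten; against a gap's 0.1 kcal/mol, a barrier's own median move is 1.0 kcal/mol: twice as much or more; the 0.2 kcal/mol comes from the spread of the gaps' moves and says nothing of the error of the harmonic treatment. This pair's gap moves by 0.0 kcal/mol, within the allowance of 0.2 kcal/mol; and the order stands: the lower barrier is the methyl member's in electronic energy and in the zero-point-corrected energy.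

How often such an estimate holds was counted on some computed cases of the class; for further cases it may hold less often.

With the geometries unchanged, a better level, ωB97M-V/def2-TZVP, gives electronic barriers of 24.9 kcal/mol for the chloro member and 21.4 kcal/mol for the methyl member.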